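A: The forecaster had no number of the calculation. It had the level, the medium, the bonds that change and the structures: `c1(Cl)cc([c:8]([O-:5])c(Cl)c1)C(c1cc(Cl)c(Cl)[nH]1)=O.[CH3:3][Br:4]>>Clc1cc([nH]c1Cl)C(=O)c1cc(cc(Cl)[c:8]1[O:5][CH3:3])Cl.[Br-:4]`

B: Which atoms take part?

A: O5 is bonded to ring carbon C8 and bears the formal negative charge. C3 is the methyl carbon, bonded to Br4. O5-C3 forms and C3-Br4 breaks. What happens here is a halide displacement at carbon by an aryloxide.

B: What did the forecaster make of the oxygen?

A: The forecaster reasoned that the negative charge on O5 would spread into the ring. It thought that the two ring chlorines and the ortho acyl group would stabilize that charge further. The forecaster concluded that O5 would be a weak nucleophile.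

B: And the height of the saddle point?

A: The forecaster reasoned that the oxygen would give up some of that stabilization there. It argued that a large, polarizable anion would gain attraction to the bromomethane. The forecaster concluded that the saddle point would lie above the separated molecules.

B: What about the two reacting bonds?

A: The forecaster reasoned that a carbon-oxygen bond would form and that bromide would be a good leaving anion. It expected O5-C3 to be long at the transition state compared with the product. It expected C3-Br4 to be stretched beyond its length in the reactant.

B: Now the calculation. What is it?

A: Geometries and energies were produced by OrbMol v2, which is a neural network potential. As a convention, barriers count from the isolated molecules, in gas-phase electronic energy, unless noted.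

B: How high is the saddle point, then?

A: The computation gives a barrier of 16.2 kcal/mol. The blind guess of 3.5 kcal/mol for the barrier came out 12.7 kcal/mol too low. The path was followed from a single initial conformer.

B: What does the saddle point look like?

A: The computed structure has O5-C3-Br4 at 178° at the transition state. GFN2-xTB gave both the charges and the Wiberg bond orders. The two reacting bonds appear with a bond order of 0.44 for O5-C3 at the transition state and a bond order of 0.45 for C3-Br4. The ring carbon and the oxygen show a bond order of 1.22 for C8-O5.

B: And the lengths of the breaking bond?

A: The computed structures give C3-Br4 of length 1.95 Å in the path's first minimum and C3-Br4 measuring 2.54 Å at the transition state. The forecast of 2.29 Å for C3-Br4 lay 0.25 Å too short.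

B: The forming bond?

A: Here the geometries show O5-C3 measuring 1.87 Å in the transition state, beside O5-C3 at 1.47 Å at the product end of the path. The blind forecast of 2.09 Å for O5-C3 at the saddle proved 0.22 Å too long. The potential mimics ωB97M-V/def2-TZVPD.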